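A: On seeing `C[C:4]([O:8][C@H:9](CO)[CH:6]=[CH2:3])=[CH2:5]`, the forecaster thought of six atoms cycling together through one ring. The bonds that change can be read off the drawing. O8-C9 breaks and C5-C3 forms. C4-O8 rises to a double bond, and so does C9-C6, while C4-C5 and C6-C3 drop to single bonds. The result is `C[C:4](=[O:8])[CH2:5][CH2:3]/[CH:6]=[CH:9]/CO`.

B: And the ring at the saddle point?

A: The reacting atoms form a ring of six atoms, in the boat shape. The forecaster reasoned that the boat would cost the ring some overlap and eclipse the two terminal fragments, so that its barrier should be raised.

B: What did it make of the substituents?

A: The forecaster argued that the methyl group on C4 would support the developing carbonyl group and ease the step. It reasoned that the hydroxymethyl group on C9 would steady the carbon whose bond to oxygen loosens, which should help a little again.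

B: And the two distances?

A: The forecaster pictured the boat pulling the termini tightly toward each other, so that the forming bond should be somewhat short and the breaking bond somewhat long.

B: Where along the path did it place the saddle point?

A: The forecaster thought that the gain of a carbonyl group would make the step release energy, and that this could push the saddle point toward the reactant side. It judged that such shifts should be balanced all the same. The guess was a central transition state.

B: Now the optimised structure. Begin with the carbon-carbon contact.

A: The saddle point has C5-C3 at 2.49 Å at the transition state, and the forecast of 2.22 Å for C5-C3 was 0.27 Å too short.

B: And the carbon-oxygen bond, against its starting value?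

A: The calculation starts from O8-C9 at 1.43 Å at the reactant end of the path. The boat ring then shows O8-C9 at 2.00 Å at the transition state. On this distance, the forecast of 1.95 Å for O8-C9 was 0.05 Å too short, which counts as a hit.

B: Lengths are one measure. How far have the bonds changed in order?

A: A convention is needed here: charges are IAO charges and bond orders are Wiberg bond orders in the IAO basis, at B3LYP-D3(BJ)/def2-SVP. By that measure O8-C9 stands at 60% of its change in bond order at the transition state, while C5-C3 stands at 27% of its change in bond order.

B: And the pair as a whole?

A: On average the two forming and breaking bonds stand at 43% of their change in bond order. As to the place of the saddle point, the blind forecast that the transition state would be central holds: the transition state is central.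

B: Is it a true saddle point?

A: It carries a single imaginary frequency of 357i cm-1.

B: Then the energies. On what footing?

A: For all of them, the level is ωB97M-V/def2-TZVP//B3LYP-D3(BJ)/def2-SVP in the gas phase and the energies are given in free energy (harmonic, 1 atm), unless something else is named; a barrier is counted from the minimum at the reactant end of the path. Between the two ends, the calculation finds a reaction energy in free energy (harmonic, 1 atm) between the minima at the two ends of the path at ωB97M-V/def2-TZVP//B3LYP-D3(BJ)/def2-SVP in the gas phase that comes to -14.8 kcal/mol.

B: And the climb to the boat?

A: The boat ring is reached over a barrier in free energy (harmonic, 1 atm) above the minimum at the reactant end of the path at ωB97M-V/def2-TZVP//B3LYP-D3(BJ)/def2-SVP in the gas phase that comes to 32.9 kcal/mol. The blind forecast of 33.5 kcal/mol for the barrier in free energy (harmonic, 1 atm) above the minimum at the reactant end of the path at ωB97M-V/def2-TZVP//B3LYP-D3(BJ)/def2-SVP in the gas phase was 0.6 kcal/mol too high, which counts as a hit.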